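`C[c:6]1[n:1][n:3][n:2](-c2cccc(C3CC3)c2)[n:8]1`

A methyl group sits on C6 and a meta-cyclopropylphenyl group sits on N2 in the reaction as drawn: `C[c:6]1[n:1][n:3][n:2](-c2cccc(C3CC3)c2)[n:8]1>>C[C:6]#[N+:8][N-:2]c1cccc(C2CC2)c1.[N:1]#[N:3]`. As drawn, from left to right, this step is a loss of dinitrogen from a 2,5-disubstituted tetrazole to a nitrile imine.

The starting molecule has a central ring of five atoms: one carbon, C6, and four nitrogens, N1, N3, N2 and N8. Read round the ring, C6 is joined to N1, N1 to N3, N3 to N2, N2 to N8, and N8 back to C6. C6 is the one ring carbon, and its substituent is the methyl group. N2 is the one ring nitrogen with a substituent. That aryl group is bonded to N2 through a phenyl carbon, and the cyclopropyl ring stands meta to that carbon on the phenyl ring. N1, N3 and N8 carry nothing beyond their ring neighbours. No bond inside the methyl group, the phenyl ring or the cyclopropyl ring changes in the drawn reaction.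

Two bonds of the five-membered ring break: C6-N1 and N2-N3. These are the two bonds that tie the pair N1 and N3 to the remaining ring atoms. No bond forms between atoms that were apart in the starting molecule, and one molecule gives two. N1 and N3 make up dinitrogen, with N3-N1 drawn as a triple bond. The other product is an open chain that runs from the methyl carbon through C6 and N8 to N2, then on to the aryl group. In it, C6-N8 is drawn as a triple bond, N8 bears a formal positive charge, and N2 bears a formal negative charge.

In this class one molecule passes through the saddle point; level, geometries and harmonic frequencies: B3LYP-D3(BJ)/def2-SVP; an ideal gas, 298.15 K, 1 atm; barriers count from the minimum at the reactant end of the path. The Gibbs free energy of activation is the electronic barrier plus the changes in zero-point energy and thermal enthalpy, plus the entropy term, which is minus the temperature times the change in entropy. The barrier goes from 39.7 kcal/mol in electronic energy to 35.2 kcal/mol in free energy: by -4.5 kcal/mol. The entropy term alone comes to -1.5 kcal/mol: a single molecule keeps its translation and nearly all its rotation on the way to the saddle point. Four in five of 56 counted reactions of the class show a correction from -4.9 kcal/mol to -3.9 kcal/mol, median -4.3 kcal/mol; here it lies inside that range. For a further reaction of the class: its electronic barrier less 4.3 kcal/mol, margin 0.6 kcal/mol: enough in at least four of five counted reactions. Here: 39.7 kcal/mol less 4.3 kcal/mol leaves 35.4 kcal/mol, against 35.2 kcal/mol computed: 0.2 kcal/mol apart, inside the margin.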